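`C[Se@:9]([CH2:2][CH3:8])=[O:1]`

Let us take this one slowly, atom by atom. Begin with the ring of five atoms in which everything happens: O1, Se9, C2, C8 and H8. In the reactant `C[Se@:9]([CH2:2][CH3:8])=[O:1]` four of the five links of that ring are already drawn. O1 is double-bonded to Se9, Se9 carries the methylene carbon C2, C2 is joined to C8, and C8 holds H8. Only the link between H8 and O1 is missing. Selenium also carries a methyl group, which stays where it is throughout.

Now look at the products, `[CH2:8]=[CH2:2]` and `C[Se:9][OH:1]`. What has to happen? H8-O1 forms. H8-C8 breaks. C2-Se9 breaks. C8-C2 rises to a double bond, and that gives you the alkene. Se9-O1 drops to a single bond, and the selenium fragment leaves with a hydroxyl group on it. So one hydrogen travels across the ring from carbon to oxygen, and one molecule becomes two.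

That leaves you with three questions. How high is the barrier? Where on the path does the transition state lie? And does the hydrogen let go of C8 while it takes hold of O1, or does one of these events wait for the other?

Two conventions are needed for the walk along the path. On the energies, what follows is electronic energy at B3LYP-D3(BJ)/def2-SVP in the gas phase wherever nothing else is named, with each barrier counted from the minimum at the reactant end of the path. On the bonds, by bond order is meant the Wiberg bond order in the IAO basis.

How high, then? For the climb the calculation gives a barrier of 18.9 kcal/mol in electronic energy above the minimum at the reactant end of the path at B3LYP-D3(BJ)/def2-SVP in the gas phase. On the same geometries the calculation also gives a barrier of 25.5 kcal/mol in electronic energy above the minimum at the reactant end of the path at M06-2X/def2-TZVP//B3LYP-D3(BJ)/def2-SVP in the gas phase.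

Where is the top? According to the calculation, the transition state lies at 47% of the stretch of the path in which the bonds change.

Now step just past the top and look at the hydrogen. You want to know how it stands between its old partner C8 and its new partner O1, and what the link from C2 to selenium is doing in that same moment. The calculation finds that at 51% of the stretch of the path in which the bonds change the electronic energy at B3LYP-D3(BJ)/def2-SVP in the gas phase is 17.3 kcal/mol above the minimum at the reactant end of the path, with H8-O1 at 1.15 Å (bond order 0.56), H8-C8 at 1.47 Å (0.33), C2-Se9 at 2.49 Å (0.37).

What about the order of the two events at the hydrogen? By the calculation, along the path H8-C8 and H8-O1 change together.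

Next, go on toward the product end. There you look at the same three contacts once again: the hydroxyl hydrogen on O1, the gap from H8 back to C8, and the gap between C2 and Se9, across which the two fragments now face each other. Keep an eye on the energy too, counted from where you started. In the calculation, at 99% of the stretch of the path in which the bonds change the electronic energy at B3LYP-D3(BJ)/def2-SVP in the gas phase is 2.5 kcal/mol above the minimum at the reactant end of the path, with H8-O1 at 0.98 Å (bond order 0.80), H8-C8 at 1.96 Å (0.06), C2-Se9 at 2.90 Å (0.09).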